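`C[C@@H:3](Oc1cc(=O)oc2ccccc21)[C:1]([NH:2][c:5]1cccc([c:7]1C)Cl)=[O:6]`

At C1 sit O6 and the branched carbon C3, which carries a methyl group and an ether oxygen leading on to a coumarin ring. At N2 sit H2 and an aryl ring joined through C5, whose neighbour C7 holds a methyl group, with a chlorine on the next ring carbon along. A student asks: how much energy does it cost to swing these two ends past each other?

`C[C@@H:3](Oc1cc(=O)oc2ccccc21)[C:1]([NH:2][c:5]1cccc([c:7]1C)Cl)=[O:6]`

Put your finger on C1-N2, the bond joining the carbonyl carbon to the nitrogen. The motion is a rotation around the carbon-nitrogen bond of an N-aryl amide. One drawing serves for both ends of the step, with every bond kept. Behind geometries and energies stands OrbMol v2 (a neural network potential).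

A forecaster was given a note on the starting form, the drawing and the kind of step, with no number at all. It reasoned that the barrier came from breaking the donation of the nitrogen lone pair into the carbonyl. It judged the starting form the less favoured amide, with the aryl ring crowded against the branched carbon C3, whereas in the final form H2 could also reach weakly toward the ether oxygen on C3. It therefore placed the starting form above the final form, which reduced the barrier counted from the starting form. It reasoned that the aryl group competed for the lone pair, but that the methyl on C7 turned the ring out of the amide plane and partly gave that donation back to the carbonyl, raising the barrier. The electron-withdrawing oxygen on C3 seemed to add a little more, while relief of crowding in the starting form worked the other way. At the top of the barrier it pictured the nitrogen pyramidalising and the lone pair leaving the carbonyl, with the axis stretching toward a single bond.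

Now for the calculation, beginning with the two ends. The side of O6 is held by H2 in the starting form and by C5 in the final form. Values are gas-phase electronic energy, measured from the starting minimum. The answer to the student is a 14.2 kcal/mol barrier. One starting conformer stands behind the barrier. On the barrier the forecaster offered 14.5 kcal/mol, which is 0.3 kcal/mol too high. The end minus the start is -0.2 kcal/mol, too little to call one the lower.

Next comes the geometry, starting with the bond that turns. In the starting form C1-N2 is 1.37 Å, at the top of the barrier 1.44 Å, in the final form 1.37 Å. The forecast of 1.44 Å for the axis at the transition state met the computed value. Then track the atoms on its nitrogen end. The torsion angle O6-C1-N2-H2 reads 70° at the top of the barrier, against about 5° in the starting form and about 180° in the final form. The dihedral angle O6-C1-N2-C5 moves from about 175° through -62° at the top of the barrier to about 5°. At the top of the barrier H2 and C5 straddle the carbonyl plane and lean toward O6. The sum of the three bond angles at N2 is 359° in the starting form, about 340° at the top of the barrier and 360° in the final form. OrbMol v2 approximates ωB97M-V with def2-TZVPD. Finally, look at the carbonyl end and the aryl ring. C1-O6 measures 1.19 Å at the top of the barrier, against 1.21 Å in the starting form and 1.21 Å in the final form. C1-C3 runs from 1.54 Å in the starting form to 1.52 Å at the top of the barrier and to 1.54 Å in the final form. The group joined through C5-N2 turns as well. In the starting form the departure from flat about C5-N2 is about 85°, at the top of the barrier about 10°, in the final form about 25°. Just one of the two ways over the top was calculated.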